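`C[C:1](C)=[N:8][C:3](=[O:5])[N:9](C)O`

Two methyl groups sit on C1, and a methyl group and a hydroxy group sit on N9, in the reaction `C[C:1](C)=[N:8][C:3](=[O:5])[N:9](C)O>>C[C:1](C)([N:8]=[C:3]=[O:5])[N:9](C)O`. The bonds that change in this step: a carbon-nitrogen bond forms, a carbon-nitrogen bond breaks, a carbon-nitrogen single bond becomes a double bond and a carbon-nitrogen double bond becomes a single bond; the members of its class, steps that start from one molecule, drawn from a public data set and recomputed here, share this pattern. For the class it counts which bonds change and which of them share an atom, nothing else in the molecule; no member has more than 10 non-hydrogen atoms.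

The reactant is a single open-chain molecule. C1 is an imine carbon, doubly bonded to N8 and otherwise bearing its two methyl groups. N8 carries no hydrogen and links C1 to C3. C3 is a carbonyl carbon: it holds O5 by a double bond and has N8 and N9 as its two single-bonded neighbours. N9 has three single bonds, to C3, to its methyl group and to the oxygen of its hydroxy group. This nitrogen is the atom that changes partner: N9-C3 breaks and N9-C1 forms, and both C1 and C3 are bonded to N8. C1-N8 drops to a single bond, and C3-N8 rises to a double bond. At the saddle point, four of the five labelled atoms form a ring, and the other lies outside it. In the product, C1 is a saturated carbon bearing N9, N8 and the two methyl groups, and C3 is the carbon of an isocyanate group, with N8 and O5 as its two neighbours.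

Electronic energies in the gas phase, barriers from the minimum at the reactant end of the path; both levels on geometries from B3LYP-D3(BJ)/def2-SVP. At M06-2X/def2-TZVP this step's barrier is 38.6 kcal/mol, at ωB97M-V/def2-TZVP 36.6 kcal/mol: a move by -2.0 kcal/mol. For that change the class's median is -1.6 kcal/mol over 116 steps computed alike; eight of ten lie between -2.4 kcal/mol and -0.6 kcal/mol; this step lies inside that span. With the median of the class added, the barrier at M06-2X/def2-TZVP met the one at ωB97M-V/def2-TZVP within 1.0 kcal/mol in eight of ten or more of the counted steps; the same sum and allowance serve for a next step computed alike. This step's own two misses: 2.0 kcal/mol with nothing added, 0.4 kcal/mol with the median added (37.0 kcal/mol against 36.6 kcal/mol); the second is within the allowance. This step belongs to the 116 steps counted.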